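Look at what you are given, and start with the groups around the ring: `C[C@H:1]1[C:7](F)=[CH:4][CH2:6][S:8]1(=O)=O>>C/[CH:1]=[C:7](/F)[CH:4]=[CH2:6].O=[S:8]=O`. You have a five-membered ring. S8 carries two oxygens and is bonded to C1 and C6. C1 bears a methyl group, C6 is a plain methylene, and next to C1 stands C7, which bears the fluorine and is drawn double-bonded to C4. What has to change? C1-S8 and C6-S8 break, C1-C7 and C4-C6 each rise to a double bond, and C7-C4 drops to a single bond.

As drawn, from left to right, this step is a cheletropic loss of sulfur dioxide from a 3-sulfolene to a diene.

How high should the climb be? The forecaster reasoned that stretching two single bonds to sulfur while C1 and C6 rotate would be the costly part. It reasoned that a cyclic array of six electrons would ease that cost. The forecaster expected the methyl group on C1 to steady the character developing at that carbon. The fluorine on C7 should change little. And the energy of the whole step? The forecaster judged the fragmentation to be uphill in electronic energy, because two single bonds would be traded for one extra pi bond and a free small molecule. It reasoned that the methyl group on the product diene would trim that cost slightly.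

Now turn to the calculation. Throughout, barriers are counted from the reactant at its lowest located minimum; unless something else is named they are given in electronic energy, in the gas phase, at ωB97M-V/def2-TZVP//B3LYP-D3(BJ)/def2-SVP. For this saddle point the calculation gives a barrier in electronic energy above the reactant at its lowest located minimum at ωB97M-V/def2-TZVP//B3LYP-D3(BJ)/def2-SVP in the gas phase that comes to 37.0 kcal/mol. On the height of the climb, the blind forecast of 34.0 kcal/mol for the barrier in electronic energy above the reactant at its lowest located minimum at ωB97M-V/def2-TZVP//B3LYP-D3(BJ)/def2-SVP in the gas phase was 3.0 kcal/mol too low. The end of the step has its own number, a reaction energy in electronic energy between the separate, relaxed molecules of the two sides at ωB97M-V/def2-TZVP//B3LYP-D3(BJ)/def2-SVP in the gas phase that comes to 15.6 kcal/mol. The blind forecast of 18.0 kcal/mol for the reaction energy in electronic energy between the separate, relaxed molecules of the two sides at ωB97M-V/def2-TZVP//B3LYP-D3(BJ)/def2-SVP in the gas phase was 2.4 kcal/mol too high.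

Does the barrier stay put when you keep the structures and change the level? On the geometries optimised at B3LYP-D3(BJ)/def2-SVP, the saddle point's and those of the minima on both sides, the barrier in electronic energy above the reactant at its lowest located minimum in the gas phase comes to 22.4 kcal/mol at B3LYP-D3(BJ)/def2-SVP, 31.4 kcal/mol at M06-2X/6-311+G(d,p), 35.0 kcal/mol at M06-2X/def2-TZVP, 31.4 kcal/mol at ωB97X-D/def2-SVP and 37.0 kcal/mol at ωB97M-V/def2-TZVP. Now take each comparison in turn, starting from the level that supplied the geometries. In electronic energy in the gas phase, the change from B3LYP-D3(BJ)/def2-SVP to M06-2X/6-311+G(d,p)//B3LYP-D3(BJ)/def2-SVP raises the barrier, counted from the reactant at its lowest located minimum, by 9.0 kcal/mol. Next, in electronic energy in the gas phase, the change from B3LYP-D3(BJ)/def2-SVP to M06-2X/def2-TZVP//B3LYP-D3(BJ)/def2-SVP raises the barrier, counted from the reactant at its lowest located minimum, by 12.6 kcal/mol. And for the third comparison, in electronic energy in the gas phase, the change from B3LYP-D3(BJ)/def2-SVP to ωB97X-D/def2-SVP//B3LYP-D3(BJ)/def2-SVP raises the barrier, counted from the reactant at its lowest located minimum, by 9.0 kcal/mol.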